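`COC[N:8]=[N+:1]=[N-:3].C/[CH:4]=[CH:7]/[N+](=O)[O-]`

The azide carries a methoxymethyl group on N8, and the alkene carries a nitro group on C7 and a methyl group on C4: `COC[N:8]=[N+:1]=[N-:3].C/[CH:4]=[CH:7]/[N+](=O)[O-]>>COC[N:8]1[N:1]=[N:3][C@@H:4](C)[C@@H:7]1[N+](=O)[O-]`. As drawn, from left to right, this step is a 1,3-dipolar cycloaddition of an azide to an alkene. N8-C7 and N3-C4 are the two new bonds, and the product `COCN1N=N[C@@H](C)[C@@H]1[N+](=O)[O-]` holds a five-membered ring.

Before any calculation, what should a chemist make of that nitro group? From the structures one would expect it to bring the alkene's empty orbital down toward the azide's filled one, and that should lower the barrier against a plain alkene. For the overall energy, the forecaster reasoned that two pi bonds would be traded for two sigma bonds. It judged that the nitro group would lose conjugation with the former double bond and that this would trim the energy released a little. The forecaster concluded that forming the ring should still be strongly favourable.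

To put figures on the step, the level is ωB97M-V/def2-TZVP//B3LYP-D3(BJ)/def2-SVP in the gas phase, the energies are given in electronic energy and a barrier is counted from the separated molecules, unless something else is named. The climb to the transition state comes out as a barrier of 19.1 kcal/mol at ωB97M-V/def2-TZVP//B3LYP-D3(BJ)/def2-SVP in the gas phase, in electronic energy, above the separated molecules. The blind forecast of 19.0 kcal/mol for the barrier in electronic energy above the separated molecules at ωB97M-V/def2-TZVP//B3LYP-D3(BJ)/def2-SVP in the gas phase lies 0.1 kcal/mol under the calculated value and counts as a hit.

That is one number among several for one and the same saddle point. Zero-point energy is the energy of vibration that a molecule keeps even in its lowest state. With it included, the climb stands at a barrier of 20.4 kcal/mol at ωB97M-V/def2-TZVP//B3LYP-D3(BJ)/def2-SVP in the gas phase, in electronic energy with zero-point energy, above the separated molecules. Enthalpy puts it at a barrier of 19.7 kcal/mol at ωB97M-V/def2-TZVP//B3LYP-D3(BJ)/def2-SVP in the gas phase, in enthalpy, above the separated molecules. Moving on to free energy, we reach a barrier of 34.0 kcal/mol at ωB97M-V/def2-TZVP//B3LYP-D3(BJ)/def2-SVP in the gas phase, in free energy (harmonic, 1 atm), above the separated molecules. Handling the low modes differently gives a barrier of 34.3 kcal/mol at ωB97M-V/def2-TZVP//B3LYP-D3(BJ)/def2-SVP in the gas phase, in free energy (low modes after Grimme, 1 atm), above the separated molecules. The standard state is the next thing to change. Harmonic free energy then stands at a barrier of 32.1 kcal/mol at ωB97M-V/def2-TZVP//B3LYP-D3(BJ)/def2-SVP in the gas phase, in free energy (harmonic, 1 M), above the separated molecules. The low-mode version comes to a barrier of 32.4 kcal/mol at ωB97M-V/def2-TZVP//B3LYP-D3(BJ)/def2-SVP in the gas phase, in free energy (low modes after Grimme, 1 M), above the separated molecules.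

All of these count from the separated molecules. The reactant end of the path is a complex of the two partners, and that minimum is a starting point of its own. Counted from there, the climb comes to a barrier of 24.7 kcal/mol at ωB97M-V/def2-TZVP//B3LYP-D3(BJ)/def2-SVP in the gas phase, in electronic energy, above the complex of the two partners. The enthalpy version is a barrier of 24.0 kcal/mol at ωB97M-V/def2-TZVP//B3LYP-D3(BJ)/def2-SVP in the gas phase, in enthalpy, above the complex of the two partners. The harmonic free energy stands at a barrier of 28.4 kcal/mol at ωB97M-V/def2-TZVP//B3LYP-D3(BJ)/def2-SVP in the gas phase, in free energy (harmonic, 1 atm), above the complex of the two partners. The low-mode free energy comes to a barrier of 27.1 kcal/mol at ωB97M-V/def2-TZVP//B3LYP-D3(BJ)/def2-SVP in the gas phase, in free energy (low modes after Grimme, 1 atm), above the complex of the two partners.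

Now to where the step leads. The path ends with a reaction energy of -24.0 kcal/mol at ωB97M-V/def2-TZVP//B3LYP-D3(BJ)/def2-SVP in the gas phase, in electronic energy, between the minima at the two ends of the path. The step delivers a reaction energy of -33.1 kcal/mol at ωB97M-V/def2-TZVP//B3LYP-D3(BJ)/def2-SVP in the gas phase, in electronic energy, between the separate, relaxed molecules of the two sides. The blind forecast of -29.0 kcal/mol for the reaction energy in electronic energy between the separate, relaxed molecules of the two sides at ωB97M-V/def2-TZVP//B3LYP-D3(BJ)/def2-SVP in the gas phase lies 4.1 kcal/mol over the calculated value.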